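Read as drawn, the left-hand structure carries a silyl group, a methyl group and an acetyl group on one nitrogen: `CC[SiH2:3][N:8](C)[C:4](C)=[O:5]>>CC[SiH2:3][O:5]/[C:4](C)=[N:8]/C`. The step drawn here, read from left to right, is a 1,3-shift of a silyl group from nitrogen to oxygen.

What does Si3 carry in the reactant? It bears an ethyl group and two hydrogens, and its remaining bond runs to N8. The reactant `CC[SiH2:3][N:8](C)[C:4](C)=[O:5]` shows no bond between Si3 and O5.

What surrounds the other reacting atoms? N8 is an amide nitrogen with three single bonds, to Si3, to C4 and to a methyl group, and it bears no hydrogen. C4 carries a methyl group, a single bond to N8 and a double bond to O5. O5 is bonded to C4 alone. No atom in either structure carries a formal charge.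

How are the two sites of the silicon related? N8 and O5 are both bonded to C4, so the silyl group passes between two atoms that flank one carbon.

Which bonds change? Si3-O5 forms and Si3-N8 breaks. N8-C4 rises to a double bond, and C4-O5 drops to a single bond. The ethyl group, the two hydrogens on Si3 and the two methyl groups stay where they are drawn.

What is new in the product? The structure `CC[SiH2:3][O:5]/[C:4](C)=[N:8]/C` is an imidate with the silyl group on oxygen: O5 now links Si3 and C4, and N8 bears the methyl group and its double bond to C4.

On geometries from B3LYP-D3(BJ)/def2-SVP throughout: electronic energies in the gas phase, with barriers from the reactant at its lowest located minimum.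

14.4 kcal/mol at B3LYP/def2-SVP, 15.8 kcal/mol at B3LYP-D3(BJ)/def2-SVP: this step's barrier moves by +1.4 kcal/mol between the two. The class's own record, 77 steps computed alike: a median move of +1.0 kcal/mol, eight of ten from +0.5 kcal/mol to +1.5 kcal/mol: this step lies inside that span. The barrier at B3LYP/def2-SVP with the class's median added came within 0.5 kcal/mol of the barrier at B3LYP-D3(BJ)/def2-SVP in eight of ten or more of these steps: allow for as much on a next step of the class. On this step itself 14.4 kcal/mol with the median added gives 15.4 kcal/mol, 0.4 kcal/mol from the 15.8 kcal/mol at B3LYP-D3(BJ)/def2-SVP: within that allowance.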